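Which bonds change in the step `C[S@:2](=[O:8])[CH2:3]/[CH:5]=[CH:6]/c1ccc(Cl)cc1>>C[S:2][O:8][C@@H:6](c1ccc(Cl)cc1)[CH:5]=[CH2:3]`, and what does each reacting atom bear? C6-O8 has to be made and C3-S2 has to be broken. As drawn, from left to right, this step is a [2,3]-sigmatropic rearrangement of an allylic sulfoxide or selenoxide (the Mislow-Evans type).

The reactant `C[S@:2](=[O:8])[CH2:3]/[CH:5]=[CH:6]/c1ccc(Cl)cc1` is a sulfoxide with an allyl chain on sulfur, and the chain ends in an aryl group. S2 bears a methyl group, the doubly bonded O8 and the methylene carbon C3, and it is drawn as a stereocentre. C3 is joined to S2 and to C5 and carries two hydrogens. C5 carries one hydrogen and is doubly bonded to C6, and this double bond is drawn trans. C6 carries one hydrogen and the para-chlorophenyl group.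

The new bond from oxygen goes to C6, the aryl-bearing end of the chain, while sulfur parts from the methylene end at C3. S2-O8 drops to a single bond. C6-C5 drops to a single bond as well, and C5-C3 rises to a double bond. At the saddle point the reacting atoms S2, C3, C5, C6 and O8 form a ring of five atoms. The methyl group and the para-chlorophenyl group stay on S2 and C6.

The product `[CH2:3]=[CH:5][C@@H:6]([O:8][S:2]C)c1ccc(Cl)cc1` is a sulfenate ester. Its new features are the C6-O8 bond and the C5-C3 double bond with a methylene end. C6 now bears oxygen, hydrogen, the aryl group and the vinyl group, and it is the drawn stereocentre. S2 now bears only the methyl group and O8.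

On geometries from B3LYP-D3(BJ)/def2-SVP throughout: electronic energies in the gas phase, with barriers from the reactant at its lowest located minimum. From M06-2X/def2-TZVP to ωB97M-V/def2-TZVP this step's barrier goes from 26.0 kcal/mol to 26.3 kcal/mol: by +0.3 kcal/mol. Of its class 99 steps are computed alike: for them that move has a median of +0.4 kcal/mol, and eight of ten lie between -0.2 kcal/mol and +1.0 kcal/mol: this step lies inside that span. Between M06-2X/def2-TZVP and ωB97M-V/def2-TZVP the class's median move is small, +0.4 kcal/mol: on a next step of this class computed alike it is the allowance that counts: 0.6 kcal/mol around the barrier at M06-2X/def2-TZVP with the median added, as in eight of ten or more of these steps. This step's own sum, 26.4 kcal/mol, misses its barrier at ωB97M-V/def2-TZVP by 0.1 kcal/mol: within the allowance; with nothing added the two barriers lie 0.3 kcal/mol apart; this step is one of the 99 steps counted.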